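Two bonds have to be made in `C[C:9](C)=[N+:2]=[N-:1].C/[CH:4]=[CH:7]/C=O>>C[C:9]1(C)[N:2]=[N:1][C@H:7](C=O)[C@H:4]1C`: C9-C4 and N1-C7. As drawn, from left to right, this step is a 1,3-dipolar cycloaddition of a diazo compound to an alkene. No bond breaks outright. C9-N2 drops to a single bond, and C4-C7 drops to a single bond. On the left stands the diazo compound `C[C:9](C)=[N+:2]=[N-:1]`, a chain of three atoms: C9 carries two methyl groups and a double bond to N2, and N2 carries a double bond to N1, with a formal plus charge on N2 and a formal minus charge on N1. Beside it stands the alkene `C/[CH:4]=[CH:7]/C=O`, an aldehyde of four carbons, drawn trans: C4 bears a methyl group and one hydrogen, and C7 bears the aldehyde group and one hydrogen. On the right stands one neutral molecule, `C[C@@H:4]1[C@@H:7](C=O)[N:1]=[N:2][C:9]1(C)C`, with a ring of five atoms, C9, N2, N1, C7 and C4, and a double bond between N1 and N2. The new bond C9-C4 joins the carbon with two methyl groups to the carbon with one methyl group. The new bond N1-C7 joins the end nitrogen to the carbon with the aldehyde group. C4 and C7 are drawn as stereocentres. A reaction energy is the difference between the separate, relaxed molecules of the two sides; the energies are electronic, in the gas phase; the two levels differ in how the energy is computed, not in the structures: the geometries are those of B3LYP-D3(BJ)/def2-SVP. From B3LYP-D3(BJ)/def2-SVP to ωB97M-V/def2-TZVP this step's reaction energy goes from -29.8 kcal/mol to -37.7 kcal/mol, a shift of -7.9 kcal/mol. For this class (719 counted steps), the shift has its median at -5.9 kcal/mol; -7.4 kcal/mol to -4.4 kcal/mol holds eight of ten; this step, one of those counted, lies under that span. With a further step of this class in hand, the class's rule gives that step's reaction energy at ωB97M-V/def2-TZVP as the one at B3LYP-D3(BJ)/def2-SVP less 5.9 kcal/mol; 1.5 kcal/mol is the margin (how far that span reaches from its median); such a margin covers the move from one level to the other and says nothing of the error left at the second. Applied to this step, the rule turns -29.8 kcal/mol into -35.7 kcal/mol (less 5.9 kcal/mol); the calculation at ωB97M-V/def2-TZVP has -37.7 kcal/mol, 2.0 kcal/mol away, outside the margin.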